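`Cl[C:8]#[N+:4][O-:1].COC[C:3]#[N:9]>>COC[c:3]1[o:1][n:4][c:8](Cl)[n:9]1`

`C=C[C:8]#[N+:4][O-:1].COC[C:3]#[N:9]>>C=C[c:8]1[n:4][o:1][c:3](COC)[n:9]1`

Read from left to right, both reactions drawn here are of one class: each is a 1,3-dipolar cycloaddition of a nitrile oxide to a cyano group.

The cyano partner stays the same in the chloro member and the vinyl member: methoxyacetonitrile, a methyl ether whose methylene carbon carries the cyano group, with C3 triple-bonded to N9. The nitrile oxide core also stays the same: a chain of O1, N4 and C8, with a formal negative charge on O1, a formal positive charge on N4 and a triple bond C8-N4. Two new bonds form in both reactions: the nitrile oxide oxygen bonds to the cyano carbon in O1-C3, and the nitrile oxide carbon bonds to the cyano nitrogen in C8-N9. No atom leaves, and no bond is drawn as broken outright: C8-N4 and N9-C3, triple in the reactants, stand as ring bonds in the products. The one group that is changed sits on C8: a chlorine atom in the chloro member, a vinyl group in the vinyl member. It is attached directly to a reacting atom, the one that takes on the new bond to N9. The two products are five-membered rings of O1, N4, C8, N9 and C3, oxadiazoles, with the methoxymethyl group on C3 and the changed group still on C8.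

Either member's barrier starts from the separated molecules; the numbers compared are barriers at B3LYP-D3(BJ)/def2-SVP in the gas phase; gaps of 1.0 kcal/mol or less are left uncalled; both kinds of energy are asked on one set of geometries, optimised at B3LYP-D3(BJ)/def2-SVP, with the harmonic frequencies from there; the free energies are for 298.15 K, each molecule taken as an ideal gas at 1 atm; at the saddle point the two molecules move as one: of two molecules' translation and rotation only one molecule's is left, and the free energy counts that loss where the electronic energy does not. In electronic energy one finds a barrier of 5.4 kcal/mol for the chloro member and of 7.3 kcal/mol for the vinyl member: the two lie 1.9 kcal/mol apart, and the chloro member has the lower barrier. For the chloro member the barrier in free energy is 19.2 kcal/mol, for the vinyl member it is 20.4 kcal/mol; the chloro member's is the lower by 1.2 kcal/mol. The chloro member's barrier moves by +13.8 kcal/mol from electronic energy to free energy, the vinyl member's by +13.1 kcal/mol; the gap, the vinyl member's barrier less the chloro member's, goes from +1.9 kcal/mol to +1.2 kcal/mol: a move of 0.7 kcal/mol. Over 60 counted pairs, made of 45 reactions of this class, the sizes of the moves have these medians: 12.4 kcal/mol for a barrier, 0.7 kcal/mol for a gap; for eight of ten gaps the move is 1.2 kcal/mol or less; among the 44 pairs with a called gap in electronic energy the order is the same in free energy for 36, the other way round for none and too close to call for 8; this pair is among those counted. For a further pair of this class, the gap in free energy is estimated as the gap in electronic energy, plus or minus 1.2 kcal/mol in eight cases of ten; the barriers themselves move at least twice as far: 12.4 kcal/mol in the median against 0.7 kcal/mol; how true the harmonic treatment is lies outside these numbers. With 0.7 kcal/mol, the move of this pair's gap lies within the 1.2 kcal/mol that eight of ten keep; the chloro member has the lower barrier in electronic energy and in free energy alike: the order holds.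

How often such an estimate holds was counted on some computed cases of the class; for further cases it may hold less often.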